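`C[N-:9][N+:3]#[C:5]C(F)(F)F.C[C:8](C)=[CH2:4]`

Five atoms make up the ring in which the bonds change: N9, N3 and C5 from one molecule, C8 and C4 from the other. One molecule is `C[N-:9][N+:3]#[C:5]C(F)(F)F`. Read along its chain, a methyl group sits on N9, which carries the formal negative charge. N9 is joined by a single bond to N3, which carries the formal positive charge. N3 is joined by a triple bond to C5, and C5 bears a trifluoromethyl group. The other molecule is `C[C:8](C)=[CH2:4]`, a small hydrocarbon with one carbon-carbon double bond, between C8 and C4. C8 carries two methyl groups, and C4 is a methylene end with two hydrogens on it.

Two bonds form and close the ring: C5-C8 forms between the carbon with the trifluoromethyl group and the carbon with the two methyl groups, and N9-C4 forms between the nitrogen with the methyl group and the methylene end. In the same step, C5-N3 drops from a triple to a double bond and C8-C4 drops to a single bond. No atom leaves, so the product holds every atom of the two starting molecules.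

That product is `C[N:9]1[N:3]=[C:5](C(F)(F)F)[C:8](C)(C)[CH2:4]1`, a five-membered ring with two neighbouring nitrogens. N9 keeps its methyl group and now has C4 as a ring neighbour. C4 is a ring methylene between N9 and C8. C8 keeps both methyl groups and has four carbon neighbours. C5 keeps the trifluoromethyl group and holds the one double bond of the ring, to N3. The formal charges are gone.

As drawn, this reaction is a 1,3-dipolar cycloaddition of a nitrile imine to an alkene; a card of that class is counted over 33 such reactions that we have computed ourselves, each with a path that joins its two ends; all of them are computed here along the path that bonds the substituted carbon of the alkene to the carbon end of the dipole, and pair a nitrile imine with a 1,1-disubstituted alkene, allene, a doubly activated cyclic alkene or a doubly activated open-chain alkene. At ωB97M-V/def2-TZVP//B3LYP-D3(BJ)/def2-SVP in the gas phase, all energies are electronic; a barrier counts from the separated molecules. The card's median barrier is 7.8 kcal/mol, and eight of ten of its barriers lie between 3.4 kcal/mol and 11.7 kcal/mol. Tried on its own members, each left out in turn, the median of the others misses the calculated barrier by 3.2 kcal/mol on the mean; 39% of these estimates lie within two kcal/mol. For this reaction the estimate, the median of the other members, is 7.7 kcal/mol. Calculated, the barrier is 9.3 kcal/mol. That lies inside the span of the card's middle eight tenths. The estimate missed by 1.6 kcal/mol, too low; that is smaller than the card's mean error of 3.2 kcal/mol. At the saddle point, C5-C8: between 2.29 Å and 2.45 Å in eight of ten of the card's reactions, 2.34 Å by the card's estimate, 2.36 Å in the calculation; N9-C4: between 2.18 Å and 2.43 Å in eight of ten of the card's reactions, 2.36 Å by the card's estimate, 2.42 Å in the calculation. As judged by how far its bonds have changed, the saddle point is early.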